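`F[C:5]F.O=[N+]([O-])c1ccc([C:8]#[C:7]C(F)(F)F)cc1`

Two bonds have to be made, C5-C8 and C5-C7, and none has to be broken, in this reaction: `F[C:5]F.O=[N+]([O-])c1ccc([C:8]#[C:7]C(F)(F)F)cc1>>O=[N+]([O-])c1ccc([C:8]2=[C:7](C(F)(F)F)[C:5]2(F)F)cc1`. As drawn, from left to right, this step is an addition of a singlet carbene to an alkyne (a cyclopropene forms).

The left side holds two molecules. One is `F[C:5]F`, difluorocarbene, a single carbon, C5, with two fluorines on it and just two bonds in all. As drawn, C5 is two bonds short of the four a carbon usually carries. The other is `O=[N+]([O-])c1ccc([C:8]#[C:7]C(F)(F)F)cc1`, an alkyne with a substituent on each end and no hydrogen on either. C8 carries a benzene ring, and that ring has a nitro group para to the alkyne. C7 carries the trifluoromethyl group. C8 and C7 are joined by a triple bond on this side.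

The right side holds one molecule, `O=[N+]([O-])c1ccc([C:8]2=[C:7](C(F)(F)F)[C:5]2(F)F)cc1`, and every atom of the two reactants is in it, with no by-product to remove. C5 is bonded to both C8 and C7, and those three carbons make a three-membered ring. C5 has four bonds there: two to fluorine and the two new ones. C8-C7 drops to a double bond, and that double bond lies inside the ring.

A reaction energy is the difference between the separate, relaxed molecules of the two sides; the two levels differ in how the energy is computed, not in the structures: the geometries are those of B3LYP-D3(BJ)/def2-SVP; all energies are electronic energies in the gas phase. For this step the calculation gives a reaction energy of -54.1 kcal/mol at M06-2X/def2-TZVP and of -51.3 kcal/mol at ωB97M-V/def2-TZVP: a shift of +2.8 kcal/mol. Within the class, over 239 counted steps, the median shift is +2.7 kcal/mol, with eight of ten between +1.9 kcal/mol and +3.4 kcal/mol; this step is among those counted and lies inside that span. For a further step of this class, the estimate of the reaction energy at ωB97M-V/def2-TZVP is the value at M06-2X/def2-TZVP plus 2.7 kcal/mol, with a margin of 0.8 kcal/mol, that span's farthest reach from its median; the margin tells how well the one level can stand in for the other in this class, not how accurate either is. Worked on this step, -54.1 kcal/mol plus 2.7 kcal/mol makes -51.4 kcal/mol; the value computed at ωB97M-V/def2-TZVP is -51.3 kcal/mol, 0.1 kcal/mol away, inside the margin.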